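What can be read off the drawings before any energy is asked for? The three-atom partner `[CH:8]#[N+:7][NH-:5]` carries only hydrogens: one on C8, one on N5, with N7 between them bearing the positive formal charge and N5 the negative one. The alkene `CC(C)/[CH:9]=[CH:6]/C` is trans, with an isopropyl group on C9 and a methyl group on C6. C8-C9 forms and N5-C6 forms, which closes the ring of `CC(C)[C@@H:9]1[CH:8]=[N:7][NH:5][C@H:6]1C`. At the transition state the reacting atoms make a ring of five.

How high should the climb be? The forecaster reasoned that the alkene offers no special pairing with its partner, so that the reaction would rest on the reactivity of the three-atom partner alone. It reasoned that alkyl groups on both alkene carbons should push the barrier up somewhat against an alkene with one substituent. For the reaction energy, the forecaster argued that trading pi bonds for two sigma bonds and a stable ring should release much energy, and that losing the separated charges should add to this.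

A number needs its convention stated before it means anything: energies are given in electronic energy at ωB97M-V/def2-TZVP//B3LYP-D3(BJ)/def2-SVP in the gas phase, unless something else is named, and a barrier is counted from the separated molecules. For the saddle point the calculation finds a barrier of 9.9 kcal/mol in electronic energy above the separated molecules at ωB97M-V/def2-TZVP//B3LYP-D3(BJ)/def2-SVP in the gas phase. On the height of the climb, the blind forecast of 12.0 kcal/mol for the barrier in electronic energy above the separated molecules at ωB97M-V/def2-TZVP//B3LYP-D3(BJ)/def2-SVP in the gas phase came out 2.1 kcal/mol too high. The two sides are separated by a -68.0 kcal/mol reaction energy in electronic energy between the separate, relaxed molecules of the two sides at ωB97M-V/def2-TZVP//B3LYP-D3(BJ)/def2-SVP in the gas phase. The blind forecast of -52.0 kcal/mol for the reaction energy in electronic energy between the separate, relaxed molecules of the two sides at ωB97M-V/def2-TZVP//B3LYP-D3(BJ)/def2-SVP in the gas phase came out 16.0 kcal/mol too high.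

Is that barrier the only one that can be quoted for this saddle point? Vibrations come next: going from electronic energy to electronic energy with zero-point energy at B3LYP-D3(BJ)/def2-SVP in the gas phase raises the barrier, counted from the separated molecules, by 1.5 kcal/mol. What does the thermal correction do? Here going from electronic energy to enthalpy at B3LYP-D3(BJ)/def2-SVP in the gas phase moves the barrier, counted from the separated molecules, by 0.8 kcal/mol, which counts as about the same. Then comes the free energy, where going from electronic energy to free energy (harmonic, 1 atm) at B3LYP-D3(BJ)/def2-SVP in the gas phase raises the barrier, counted from the separated molecules, by 13.2 kcal/mol. How much depends on the handling of the softest vibrations? With them treated separately, the computed value is a barrier of 23.5 kcal/mol in free energy (low modes after Grimme, 1 atm) above the separated molecules at ωB97M-V/def2-TZVP//B3LYP-D3(BJ)/def2-SVP in the gas phase. One choice remains. The standard state of a free energy for dissolved species is a fixed concentration of each species in place of a fixed pressure of gas. On that reference the same saddle point has a barrier of 21.6 kcal/mol in free energy (low modes after Grimme, 1 M) above the separated molecules at ωB97M-V/def2-TZVP//B3LYP-D3(BJ)/def2-SVP in the gas phase.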